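Three bonds to track in `C[O:1][C:7]Cl.C[SiH:8](C)c1ccccc1F>>C[O:1][C@@H:7](Cl)[Si:8](C)(C)c1ccccc1F`: C7-Si8 forms, C7-H8 forms, Si8-H8 breaks. As drawn, from left to right, this step is an insertion of a singlet carbene into the Si-H bond of a hydrosilane.

I read the left side atom by atom. C7 carries O1 and a chlorine, and those are its only two bonds. Si8 carries two methyl groups, a fluorophenyl ring and H8. On the right, C7 holds four partners: O1, the chlorine, Si8 and the former H8. Si8 keeps its two methyl groups and the ring, and its fourth bond now runs to C7. O1 keeps its methyl group. The ring and its fluorine stay as drawn.

One saddle point stands between these two ends. How high is it? Then a second question, one I will not skip: what do I mean by high? One saddle point can carry several numbers, all correct. Which zero, which level, which medium? I fix the convention before I write anything down.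

What follows is electronic energy at ωB97M-V/def2-TZVP on geometries from B3LYP-D3(BJ)/def2-SVP in the gas phase, with each barrier counted from the separated molecules, wherever nothing else is named. On that convention the step carries a barrier of 8.4 kcal/mol above the separated molecules, in electronic energy at ωB97M-V/def2-TZVP//B3LYP-D3(BJ)/def2-SVP in the gas phase.

That is one number. Now I hold the structures still and change only the method. Level after level on the same structures (the saddle point and the minima on both sides, from B3LYP-D3(BJ)/def2-SVP), the barrier in electronic energy above the separated molecules in the gas phase reads 5.4 kcal/mol at B3LYP-D3(BJ)/def2-SVP, 7.9 kcal/mol at B3LYP-D3(BJ)/def2-TZVP, 8.2 kcal/mol at M06-2X/def2-TZVP, 2.2 kcal/mol at PBE0-D3(BJ)/def2-SVP and 8.4 kcal/mol at ωB97M-V/def2-TZVP.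

Next I take the values one at a time against the level that made the geometry. Going from B3LYP-D3(BJ)/def2-SVP to B3LYP-D3(BJ)/def2-TZVP//B3LYP-D3(BJ)/def2-SVP, in electronic energy in the gas phase, raises the barrier, counted from the separated molecules, by 2.5 kcal/mol. On the same reference, going from B3LYP-D3(BJ)/def2-SVP to M06-2X/def2-TZVP//B3LYP-D3(BJ)/def2-SVP, in electronic energy in the gas phase, raises the barrier, counted from the separated molecules, by 2.8 kcal/mol. Keeping that reference, going from B3LYP-D3(BJ)/def2-SVP to PBE0-D3(BJ)/def2-SVP//B3LYP-D3(BJ)/def2-SVP, in electronic energy in the gas phase, lowers the barrier, counted from the separated molecules, by 3.2 kcal/mol.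

Last come the surroundings. I go back to the level of the geometry and ask what a continuum does to the count. One solvent comes through two models, and so does the other. At B3LYP-D3(BJ)/def2-SVP, in electronic energy, a conductor-like polarizable continuum model of acetonitrile in place of the gas phase raises the barrier, counted from the separated molecules, by 3.1 kcal/mol. With the second model of that solvent, at B3LYP-D3(BJ)/def2-SVP, in electronic energy, the SMD (solvation model based on density) continuum model of acetonitrile in place of the gas phase raises the barrier, counted from the separated molecules, by 1.5 kcal/mol.

I turn to the other solvent. At B3LYP-D3(BJ)/def2-SVP, in electronic energy, a conductor-like polarizable continuum model of toluene in place of the gas phase raises the barrier, counted from the separated molecules, by 1.7 kcal/mol. With its second model, at B3LYP-D3(BJ)/def2-SVP, in electronic energy, the SMD (solvation model based on density) continuum model of toluene in place of the gas phase moves the barrier, counted from the separated molecules, by 0.1 kcal/mol: the two values count as about the same.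

What energy separates the two ends of the path? The step comes to a reaction energy of -57.9 kcal/mol between the minima at the two ends of the path, in electronic energy at B3LYP-D3(BJ)/def2-SVP in the gas phase. It ends on a reaction energy of -57.4 kcal/mol between the minima at the two ends of the path, in electronic energy at ωB97M-V/def2-TZVP//B3LYP-D3(BJ)/def2-SVP in the gas phase.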